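`C[n:3]1[n:5][n:2][c:9](-c2ccc(-c3ccc(Br)cc3)cc2)[n:4]1`

Take the bonds C9-N2 and N3-N5, and with them C9-N4 and N5-N2, as you read this reaction: `C[n:3]1[n:5][n:2][c:9](-c2ccc(-c3ccc(Br)cc3)cc2)[n:4]1>>C[N-:3][N+:4]#[C:9]c1ccc(-c2ccc(Br)cc2)cc1.[N:5]#[N:2]`. The step drawn here, read from left to right, is a loss of dinitrogen from a 2,5-disubstituted tetrazole to a nitrile imine.

What is the reactant? It is a five-membered ring of four nitrogens and one carbon, and you can walk around it in the order N3, N5, N2, C9, N4 and back to N3. What sits on that ring? N3 carries a methyl group. C9 carries a benzene ring, and that ring bears a second benzene ring at its para position. The second ring has a bromine atom para to the link between the two rings. N5, N2 and N4 carry no substituent. N4 is the nitrogen between C9 and N3, bonded to those two atoms alone.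

Which bonds must go? You cut two ring bonds, C9-N2 and N3-N5, and the ring falls into two fragments. One fragment is N5 with N2. The other holds N3, N4 and C9 with their groups. Does a bond form between atoms that were apart? No, none does.

What is new on the right? N5-N2 is now the triple bond of dinitrogen. C9-N4 is drawn as a triple bond as well, and N4 bears a formal positive charge. N3 now bears a formal negative charge beside its methyl group. The bromine and both benzene rings stay untouched as drawn.

Electronic energies in the gas phase, barriers from the reactant at its lowest located minimum; both levels on geometries from B3LYP-D3(BJ)/def2-SVP. The barrier of this step: 50.8 kcal/mol at M06-2X/def2-TZVP; 52.0 kcal/mol at ωB97M-V/def2-TZVP; the move, +1.2 kcal/mol. In its class, 125 steps computed alike, the same change comes to +1.2 kcal/mol in the median and to between +0.7 kcal/mol and +1.9 kcal/mol in eight of ten: this step lies inside that span. What to allow for on a next step of this class computed alike: 0.7 kcal/mol around the barrier at M06-2X/def2-TZVP with the class's median added, as in eight of ten or more of these steps. For this step the sum is 52.0 kcal/mol and the barrier at ωB97M-V/def2-TZVP 52.0 kcal/mol: 0.0 kcal/mol apart, within the allowance.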